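What could the forecaster see? It saw the structures, the bonds that change, the level and the medium. And what could it not see? No number of the calculation reached it. The reaction as drawn is `C[C:8](C)([C:4]#N)[C:2](C)(C)[NH2:6]>>C[C:8](C)=[C:2](C)C.N#[C:4][NH2:6]`. The reactant `C[C:2](C)([NH2:6])[C:8](C)(C)[C:4]#N` has an amino group on C2 and a cyano group on C8, and each of these two carbons also holds two methyl groups. The products are the alkene `C[C:8](C)=[C:2](C)C` and cyanamide, `N#[C:4][NH2:6]`. In the same step N6-C4 forms, C8-C4 breaks, C2-N6 breaks and C2-C8 rises to a double bond. The reacting atoms N6, C4, C8 and C2 make up a ring of four atoms at the transition state.

The forecaster reasoned that a ring of four atoms would offer poor orbital overlap. It argued that two single bonds would have to be largely broken before the new nitrogen-carbon bond and the double bond were well formed. It thought that the methyl groups should stabilise positive character at C2. It thought that the cyano group should accept negative character at C8. The forecaster concluded that this assistance would be partial and that the cost of the ring should fix the barrier. For the geometry, the forecaster expected both breaking bonds to be stretched. It expected C8-C4 to be the longer of the two because N6 would already be capturing C4. It reasoned that bond breaking and bond forming would be roughly balanced, which should place the transition state centrally on the path.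

Three things now need an answer: the lengths, the look of the transition state, and the barrier. Take the carbon-carbon bond that breaks. Its starting value is C8-C4 at 1.48 Å at the reactant end of the path. The optimised structure then has C8-C4 at 1.64 Å at the transition state. The forecast of 2.10 Å for C8-C4 is 0.46 Å longer than the calculated value. What of the carbon-nitrogen bond? It begins as C2-N6 at 1.47 Å at the reactant end of the path, and the saddle region of the path brings C2-N6 at 2.06 Å at the transition state. The forecast of 2.05 Å for C2-N6 is 0.01 Å shorter than the calculated value and counts as a hit. The guess that C8-C4 would be the longer of the two breaking bonds does not hold. The new bond needs a yardstick of its own, and the computed pair is N6-C4 at 1.50 Å, beside N6-C4 at 1.34 Å at the product end of the path.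

Lengths are one measure, and a second has to be defined before it can be trusted. The bond orders are of Wiberg's kind, in the IAO basis and the charges are IAO charges, at B3LYP-D3(BJ)/def2-SVP. The two bonds that break can be compared directly: the bond order of C2-N6 at the transition state, 0.43, is smaller than that of C8-C4, 0.73. For the bond that ends up double, the computed value is C2-C8 with a bond order of 1.08 at the transition state. How far has each bond come? N6-C4 has made 69% of its change in bond order. C2-N6 has made 58% of its change in bond order. C8-C4 has made 28% of its change in bond order. On average the three forming and breaking bonds stand at 52% of their change in bond order. As for the sequence, along the path N6-C4 changes before C8-C4, and along the path C8-C4 lags behind C2-N6. The guess that both single bonds would be largely broken before N6-C4 was well formed does not hold. The path has a single stage.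

Now the look of the transition state. The blind forecast that the transition state would be central holds: this is a central transition state.

Energies remain, and their terms must be fixed. The level is ωB97M-V/def2-TZVP//B3LYP-D3(BJ)/def2-SVP in the gas phase and the energies are given in electronic energy, unless something else is named; a barrier is counted from the minimum at the reactant end of the path. The step comes with a 19.1 kcal/mol reaction energy in electronic energy between the minima at the two ends of the path at ωB97M-V/def2-TZVP//B3LYP-D3(BJ)/def2-SVP in the gas phase. How high is the barrier itself? On the geometries optimised at B3LYP-D3(BJ)/def2-SVP, the saddle point's and those of the minima on both sides, the barrier in electronic energy above the minimum at the reactant end of the path in the gas phase comes to 67.9 kcal/mol at B3LYP-D3(BJ)/def2-SVP, 78.4 kcal/mol at M06-2X/def2-TZVP and 77.2 kcal/mol at ωB97M-V/def2-TZVP. The blind forecast of 58.0 kcal/mol for the barrier in electronic energy above the minimum at the reactant end of the path at ωB97M-V/def2-TZVP//B3LYP-D3(BJ)/def2-SVP in the gas phase lies 19.2 kcal/mol under the calculated value.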